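I start with what is drawn: `[BH3-:8][NH3+:6].C1COC([C:2](C2CC2)=[O:5])O1>>[BH2:8][NH2:6].C1COC([C@@H:2](C2CC2)[OH:5])O1`. The second ketone is `[O:5]=[C:2](c1ccc(Cl)cc1)C1CC1`, and it meets the same ammonia borane. H8 leaves B8 for C2. H6 leaves N6 for O5. H8-C2 forms and H6-O5 forms; B8-H8 breaks and H6-N6 breaks. Both ketones carry a cyclopropyl group on C2. The second group on C2 is what varies: the 1,3-dioxolan-2-yl group in one, the 4-chlorophenyl group in the other. That puts the change directly on an atom that gains a bond.

Before any number, I take up a blind forecast. The forecaster reasoned that the 4-chlorophenyl group would conjugate with the carbonyl and that this conjugation would be lost on the way to the transition state. It reasoned that this loss would raise the barrier. The forecaster argued that the 1,3-dioxolan-2-yl group would have no conjugation to lose. It expected the two ring oxygens to pull electron density away and make C2 more receptive to the incoming hydrogen. The forecaster thought that a ring oxygen might also help organise the cyclic transition state. The forecaster concluded that the 1,3-dioxolan-2-yl member should have the lower barrier, and it judged how wide the gap would be.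

What follows is electronic energy at ωB97M-V/def2-TZVP on geometries from B3LYP-D3(BJ)/def2-SVP in the gas phase wherever nothing else is named, with each barrier counted from the separated molecules. The ordering of the pair: the blind forecast that the 1,3-dioxolan-2-yl member would have the lower barrier holds: the barrier in electronic energy above the separated molecules at ωB97M-V/def2-TZVP//B3LYP-D3(BJ)/def2-SVP in the gas phase for the 1,3-dioxolan-2-yl member, 3.2 kcal/mol, is lower than that for the 4-chlorophenyl member, 8.5 kcal/mol. The blind forecast of 3.0 kcal/mol for the gap by which the 1,3-dioxolan-2-yl member would lie below the other, both barriers taken in electronic energy above the separated molecules at ωB97M-V/def2-TZVP//B3LYP-D3(BJ)/def2-SVP in the gas phase, came out 2.3 kcal/mol too small. With the group on C2 swapped, the barrier in electronic energy above the separated molecules at ωB97M-V/def2-TZVP//B3LYP-D3(BJ)/def2-SVP in the gas phase of the 4-chlorophenyl member lies 5.3 kcal/mol above that of the 1,3-dioxolan-2-yl member.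

I hold on to that figure and go to the saddle point. By bond order is meant the Wiberg bond order in the IAO basis, at B3LYP-D3(BJ)/def2-SVP. Four bonds are in play there. One ketone shows 1.36 Å for H6-O5 and 1.38 Å for H8-C2 and 1.15 Å for H6-N6 and 1.37 Å for B8-H8 at the transition state of the 1,3-dioxolan-2-yl member. The other shows 1.32 Å for H6-O5 and 1.39 Å for H8-C2 and 1.17 Å for H6-N6 and 1.37 Å for B8-H8 at the transition state of the 4-chlorophenyl member.

I begin at the changed carbon. The bond there is H8-C2, and B8-H8 breaks to supply H8. At the transition state of the 1,3-dioxolan-2-yl member, B8-H8 and H8-C2 are about equally far along. B8-H8 and H8-C2 are about equally far along at the transition state of the 4-chlorophenyl member.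

Now H6, which moves between N6 and O5. At the transition state of the 1,3-dioxolan-2-yl member, H6-O5 and H6-N6 are about equally far along. At the transition state of the 4-chlorophenyl member, H6-O5 and H6-N6 are about equally far along.

I set the pair side by side. The two members are about the same in the H8-C2 distance, the H6-N6 distance, the B8-H8 distance, the mean share of their change in bond order that the four forming and breaking bonds have made and the synchronicity, all at the transition state. One distance remains: H6-O5 at the transition state of the 1,3-dioxolan-2-yl member, 1.36 Å, is longer than that bond at the transition state of the 4-chlorophenyl member, 1.32 Å.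

Then I ask where the step ends, and I commit to the answer: the reaction energy in electronic energy between the separate, relaxed molecules of the two sides at ωB97M-V/def2-TZVP//B3LYP-D3(BJ)/def2-SVP in the gas phase for the 4-chlorophenyl member, -16.3 kcal/mol, is higher than that for the 1,3-dioxolan-2-yl member, -22.8 kcal/mol. One last look at the barriers: the barrier in electronic energy above the separated molecules at B3LYP-D3(BJ)/def2-SVP in the gas phase for the 4-chlorophenyl member, 3.4 kcal/mol, is higher than that for the 1,3-dioxolan-2-yl member, -3.6 kcal/mol.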